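Which bonds change in `c1ccc([CH:6]=[N+:1]=[N-:7])cc1.NC(=O)[CH:9]=[CH2:4]>>NC(=O)[C@@H:9]1[N:7]=[N:1][C@@H:6](c2ccccc2)[CH2:4]1`, and how far does the height of its barrier depend on the surroundings?

Two bonds have to be made: C6-C4 forms and N7-C9 forms. Then C6-N1 drops to a single bond and C4-C9 drops to a single bond. Between N7 and N1 the drawing shows a double bond on both sides of the arrow.

Now look at what each partner brings. `[N-:7]=[N+:1]=[CH:6]c1ccccc1` is a chain of three atoms, C6, N1 and N7, with the phenyl ring and one hydrogen on C6. As drawn, N1 carries a formal plus charge and N7 a formal minus charge. `[CH2:4]=[CH:9]C(N)=O` brings two atoms, C9 and C4: C9 bears the amide group and one hydrogen, and C4 is the methylene end.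

Read the new connections against those groups. C6-C4 forms between the phenyl-bearing carbon and the methylene end. N7-C9 forms between the terminal nitrogen and the amide-bearing carbon. Each end of the chain therefore reaches one end of the carbon-carbon double bond, and N1 takes no new partner.

The product `NC(=O)[C@H:9]1[CH2:4][C@H:6](c2ccccc2)[N:1]=[N:7]1` holds a ring of five atoms, in the order C9, N7, N1, C6, C4, with C4 joined back to C9. The phenyl ring stands on C6 and the amide group on C9, and the methylene carbon C4 lies between these two ring carbons. Both formal charges are gone from the drawing. No hydrogen changes its atom: C6 and C9 each keep one, and C4 keeps two. C6 and C9 are drawn as stereocentres in the product.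

At the saddle point the reacting atoms form a ring of five atoms, and the amide carbonyl group is s-cis to the reacting C4-C9 double bond.

Energies are electronic, at B3LYP-D3(BJ)/def2-SVP; the barrier is counted from the complex of the two partners; each number in a solvent rests on single points at the gas-phase geometries and is set against the gas phase; 0.5 kcal/mol or less counts as about the same. For this step the calculation gives a barrier of 14.3 kcal/mol in the gas phase. Acetonitrile lowers the barrier by 0.7 kcal/mol in the conductor-like model and lowers it by 0.5 kcal/mol in SMD: the second counts as about the same as in the gas phase. Toluene lowers the barrier by 0.4 kcal/mol in the conductor-like model and lowers it by 0.2 kcal/mol in SMD: both count as about the same as in the gas phase. Between the two solvents in the conductor-like model the barrier differs by 0.3 kcal/mol, which counts as about the same. Charges are IAO charges. The labelled atoms are the chain C6, N1 and N7 and the carbons C9 and C4 of the double bond; at them C6-C4 forms, N7-C9 forms, C6-N1 drops to a single bond and C4-C9 drops to a single bond. Signs aside, the labelled atoms bear 0.22 e less charge at the transition state than at the reactant end of the path. In every 100 steps computed alike whose labelled atoms bear over 0.10 e less charge, signs aside, at the transition state, acetonitrile in the conductor-like model lowers the barrier in 31, raises it in 33 and leaves it about the same in 36: this step belongs to the 31 with the lower barrier; in SMD acetonitrile leaves this step's barrier about the same.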